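Which bonds change in the step `FC(F)[C:3]#[N+:5][N-:6][CH:9]=[CH2:8]>>FC(F)[C:3]1=[N:5][N:6]=[CH:9][CH2:8]1`, and how far does its barrier depend on the kind of calculation, set beside the other steps of its class? A difluoromethyl group sits on C3, the carbon end of the nitrile imine, and a vinyl group sits on N6, with C9 as its inner carbon and C8 as its methylene end. The step drawn here, read from left to right, is a 1,5-electrocyclisation of an N-vinyl nitrile imine. In the reactant the five reacting atoms are joined in an open chain, in the order C3, N5, N6, C9, C8. C3 is tied to N5 by a triple bond, N5 carries a formal positive charge and N6 a formal negative charge, N6 is joined to C9 by a single bond, and C9 to C8 by a double bond. C8 carries two hydrogens, C9 one, and N5 and N6 none. No bond to the difluoromethyl carbon changes, and both fluorine atoms stay on it. The two ends of the chain are C3 and C8, and C3-C8 forms in this step: it is the one new bond between atoms that are unconnected in the reactant, and it closes the chain to a ring. C3-N5 drops to a double bond, C9-C8 drops to a single bond, and N6-C9 rises to a double bond. N6-N5 is drawn as a single bond on both sides. The product is an uncharged five-membered ring in which C3 bears the difluoromethyl group, C8 is a methylene between C3 and C9, and C9 still bears its one hydrogen. Counted from the reactant at its lowest located minimum: electronic energies, gas phase, geometries from B3LYP-D3(BJ)/def2-SVP throughout. At B3LYP-D3(BJ)/def2-SVP this step's barrier is 16.6 kcal/mol, at B3LYP-D3(BJ)/def2-TZVP 16.1 kcal/mol: a move by -0.5 kcal/mol. That move has a median of -1.2 kcal/mol in its class (99 steps computed alike) and runs from -1.5 kcal/mol to -0.8 kcal/mol in eight of ten: this step lies over the upper end of that span. What to allow for on a next step of this class computed alike: 0.4 kcal/mol around the barrier at B3LYP-D3(BJ)/def2-SVP with the class's median added, as in eight of ten or more of these steps. On this step itself 16.6 kcal/mol with the median added gives 15.4 kcal/mol, 0.7 kcal/mol from the 16.1 kcal/mol at B3LYP-D3(BJ)/def2-TZVP: outside that allowance; without the median added the miss is 0.5 kcal/mol; this step is itself among the 99 steps counted.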